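`CC(C)CCC[S@H+:8][SiH2-:6]`

In the left-hand structure, sulfur S8 bears a chain of three methylene groups capped by an isopropyl group, together with the hydrogen H8, and silicon Si6 bears two hydrogens of its own. The step as drawn is `CC(C)CCC[S@H+:8][SiH2-:6]>>CC(C)CCC[S:8][SiH3:6]`. As drawn, from left to right, this step is a shift of a hydrogen from sulfur to silicon in the Lewis adduct of a silylene with a single thiol molecule, the second half of the insertion into the S-H bond, computed in the gas phase. The reactant is a single molecule with separated formal charges: S8 carries a formal plus charge, and Si6 carries a formal minus charge. The product is also a single molecule, an isomer of the reactant, and it carries formal charges on neither atom. Silicon Si6 now bears three hydrogens, the former H8 among them, and the sulfur has lost its hydrogen. H8 is the one atom that changes its partner. One bond forms and one breaks as drawn: Si6-H8 is new on the product side, and S8-H8 is gone.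

Everything here is at B3LYP-D3(BJ)/def2-SVP in the gas phase, the geometries and harmonic frequencies too; the class is one in which one molecule becomes another; for both reaction energies the reactant side's energy is taken off the product side's: a difference between the reactant and the product, each at its lowest located minimum; ideal gases, 1 atm for each species, 298.15 K: so the free energies are defined; the entropy term is the step's change of entropy times minus the temperature, and entropy that is lost gives that term a plus sign. This step has an electronic reaction energy of -43.3 kcal/mol; in free energy it stands at -41.9 kcal/mol: a correction of +1.4 kcal/mol. The entropy term, taken alone, is +1.0 kcal/mol: the number of molecules does not change, so translation stays and most of rotation too; zero-point energy and thermal enthalpy make up the other +0.4 kcal/mol of the correction. For the 17,607 computed steps of whatever class in which one molecule becomes another, the largest with 26 non-hydrogen atoms, the corrections have +0.1 kcal/mol as their median, and four in five of them lie from -1.6 kcal/mol to +3.1 kcal/mol; where no class is known, the rule by the count of molecules adds nothing to the electronic reaction energy; keep a margin of 3.0 kcal/mol. Within the class, over 141 counted steps, the correction has its median at +1.3 kcal/mol; +0.5 kcal/mol to +2.2 kcal/mol holds four of five; this step lies inside that range. The class's rule gives a further step's reaction energy in free energy as its electronic reaction energy plus 1.3 kcal/mol, and its margin is 0.9 kcal/mol, the greatest distance from the median inside that range; at least four in five of the counted steps lie within it; the two margins come from how far the corrections scatter; the error of the level itself is in neither; the class's margin, 0.9 kcal/mol, is more than half of its median correction's 1.3 kcal/mol: the class's rule tells the sign of the correction rather than its size. On this step the rule by the count of molecules adds nothing: -43.3 kcal/mol against -41.9 kcal/mol computed, 1.4 kcal/mol apart, inside the count's margin of 3.0 kcal/mol. By the class's median, -43.3 kcal/mol plus 1.3 kcal/mol, the estimate for this step is -42.0 kcal/mol: a gap of 0.1 kcal/mol to the computed -41.9 kcal/mol, inside the class's margin of 0.9 kcal/mol; the nearer estimate is the class's.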